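Look at one group, and only one. The cyanomethyl member is the reaction `CC(C)/[CH:4]=[S+:6]/[O-:3].C/[CH:5]=[CH:9]/CC#N>>CC(C)[C@@H:4]1[S:6][O:3][C@@H:9](CC#N)[C@@H:5]1C`. In the methyl member, a methyl group stands on C9 in place of the cyanomethyl group, and the alkene is `C/C=C/C`. The partner `CC(C)/C=[S+]/[O-]` is identical in both.

Where does the change sit? Directly on a reacting atom. C9 is one of the two alkene carbons, and the group hangs on the very atom that takes up a new bond. Read the drawing: C4-C5 forms and O3-C9 forms, and the product `CC(C)[C@@H:4]1[S:6][O:3][C@@H:9](CC#N)[C@@H:5]1C` holds a ring of five atoms, C4, S6, O3, C9 and C5. C5-C9 drops to a single bond, and C4-S6 drops to a single bond.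

You now have three questions. How high is the barrier with each group? What happens at each transition state, bond by bond? Where does each reaction end?

Take the energy question now. For what comes next, the level is ωB97M-V/def2-TZVP//B3LYP-D3(BJ)/def2-SVP in the gas phase, the energies are given in electronic energy and a barrier is counted from the separated molecules, unless something else is named. What does the change in the group do? From the methyl member to the cyanomethyl member the barrier in electronic energy above the separated molecules at ωB97M-V/def2-TZVP//B3LYP-D3(BJ)/def2-SVP in the gas phase goes down by 1.8 kcal/mol, from 19.7 kcal/mol to 17.9 kcal/mol.

Now turn to the two transition states, and judge them for yourself. A word on terms: by bond order is meant the Wiberg bond order in the IAO basis, by charge the IAO charge, at B3LYP-D3(BJ)/def2-SVP. Which bond do you look at first? O3-C9, the new bond at the carbon that carries the changed group. In the calculation, O3-C9 at the transition state of the cyanomethyl member, 2.17 Å, is shorter than that bond at the transition state of the methyl member, 2.23 Å.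

Next comes the other new bond, C4-C5, and with it the charges on the carbons and on O3. Here the two members are about the same in the C4-C5 distance, the charge on C4, the charge on O3, the charge on C5 and the charge on C9, all at the transition state.

Where on the path do the two saddle points stand? The transition state is early in both members.

And where does the step end? For the finished ring, the reaction energy in electronic energy between the separate, relaxed molecules of the two sides at ωB97M-V/def2-TZVP//B3LYP-D3(BJ)/def2-SVP in the gas phase for the methyl member, -35.7 kcal/mol, and that for the cyanomethyl member, -36.3 kcal/mol, are about the same.

Take one more look at the two barriers, this time with the method used for the geometries: the barrier in electronic energy above the separated molecules at B3LYP-D3(BJ)/def2-SVP in the gas phase for the methyl member, 8.7 kcal/mol, is higher than that for the cyanomethyl member, 6.1 kcal/mol.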